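In `C(n1c2c(c(c(c(C)n2)C(=O)OCC2CC2)N)cn1)CC[C:5]#[CH:1].[N:4](=[N+:8]=[N-:3])Cc1ccc(cc1)F>>C1(CC1)COC(c1c(C)nc2n(ncc2c1N)CCC[c:5]1[n:3][n:8][n:4](Cc2ccc(cc2)F)[cH:1]1)=O`, the reacting atoms of the substrate are the alkyne carbons C1 and C5. C1 carries a hydrogen and nothing else besides C5, while C5 carries a chain of three methylene groups that ties it to a ring nitrogen of the fused ring system. The amino group, the methyl group and the ester group stand on those fused rings, beyond the chain. In the fluorobenzyl azide, N4 carries the benzylic methylene group and its fluorinated ring, N8 is the central nitrogen, and N3 is the terminal nitrogen. Read left to right, the step is a cycloaddition of an azide to a terminal alkyne that gives the 1,4-triazole. The new bonds are C1-N4 and C5-N3. In the product, C1 keeps its hydrogen, C5 keeps the chain, and C1-C5 and N8-N3 both stand inside the new ring. That ring has five atoms.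

Several matters are open from the drawing. At the saddle point, how long are the new bonds, and has one of them come further than the other? How much multiple-bond character remains in C1-C5 and N8-N3 there? Which partner gives up electrons? The neural network potential OrbMol v2 supplied both geometries and energies. The potential was built to copy ωB97M-V/def2-TZVPD. Energies and geometries both carry a correction from a small network trained on like steps at the potential's target DFT level.

Take the lengths. C1-N4 at the saddle, 2.15 Å, and C5-N3, 2.15 Å, are about the same. For comparison, the new ring shows C1-N4 of length 1.35 Å at the product end and a C5-N3 distance of 1.36 Å at the end of the path. In what follows, GFN2-xTB yielded charges and Wiberg bond orders. For the new bonds, the transition state shows a bond order of 0.23 for C1-N4 in the transition structure and a bond order of 0.26 for C5-N3. The bonds inside the partners stand at a bond order of 2.59 for C1-C5 and a bond order of 2.08 for N8-N3. On the electrons, the substrate has given up electron density at the transition state, and the fluorobenzyl azide has taken up electron density at the saddle point.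

How high is the barrier, and where does the step finish in energy? The scale is gas-phase electronic energy, from the complex of both partners. The computation returns a 21.9 kcal/mol barrier. The step as a whole carries an energy change of -72.8 kcal/mol, from start to end of the path. The barrier starts from one arrangement and conformer of the partners, and a lower one is not ruled out.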